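Look at the drawing: `CC(C)(C)[C:5]([CH:4]=[CH2:8])=[CH2:3].C[C:6]#[C:7]C#N>>CC(C)(C)[C:5]1=[CH:4][CH2:8][C:7](C#N)=[C:6](C)[CH2:3]1`. What sits on the reacting atoms? The tert-butyl group sits on C5, an inner carbon of the diene, next to C4. C3 and C8 are bare methylene ends. On the alkyne, a methyl group sits on C6 and a cyano group on C7.

As drawn, from left to right, this step is a Diels-Alder reaction with an alkyne as the dienophile.

What must change? Two bonds form, C8-C7 and C3-C6, and a six-membered ring closes. C4-C5 rises to a double bond, C8-C4 and C5-C3 drop to single bonds, and C7-C6 drops to a double bond.

How high should the barrier be? The forecaster reasoned that the cyano group on C7 would activate the alkyne. It thought the methyl group on C6 would raise the barrier slightly. It expected the tert-butyl group on C5 to help the diene reach its reactive conformer. And the energy of reaction? The forecaster reasoned that two new sigma bonds would replace one alkyne pi bond and one diene pi bond, and that this exchange would drive the step.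

Now you need numbers. The setting, unless another is named: electronic energy, ωB97M-V/def2-TZVP//B3LYP-D3(BJ)/def2-SVP, the gas phase, with a barrier measured from the separated molecules. The calculation arrives at a barrier that comes to 20.0 kcal/mol in electronic energy above the separated molecules at ωB97M-V/def2-TZVP//B3LYP-D3(BJ)/def2-SVP in the gas phase. The blind forecast of 22.0 kcal/mol for the barrier in electronic energy above the separated molecules at ωB97M-V/def2-TZVP//B3LYP-D3(BJ)/def2-SVP in the gas phase proved 2.0 kcal/mol too high, which counts as a hit.

But which energy do you mean? Add the vibrations at rest, and you have a barrier that comes to 21.4 kcal/mol in electronic energy with zero-point energy above the separated molecules at ωB97M-V/def2-TZVP//B3LYP-D3(BJ)/def2-SVP in the gas phase. The enthalpy of activation is the heat taken up in going from the starting molecules to the saddle point at constant pressure. For this step you read a barrier that comes to 20.8 kcal/mol in enthalpy above the separated molecules at ωB97M-V/def2-TZVP//B3LYP-D3(BJ)/def2-SVP in the gas phase. Next in line is a barrier that comes to 33.4 kcal/mol in free energy (harmonic, 1 atm) above the separated molecules at ωB97M-V/def2-TZVP//B3LYP-D3(BJ)/def2-SVP in the gas phase. Treat the low modes differently, and you meet a barrier that comes to 34.1 kcal/mol in free energy (low modes after Grimme, 1 atm) above the separated molecules at ωB97M-V/def2-TZVP//B3LYP-D3(BJ)/def2-SVP in the gas phase. Switch the standard state, and you have a barrier that comes to 31.5 kcal/mol in free energy (harmonic, 1 M) above the separated molecules at ωB97M-V/def2-TZVP//B3LYP-D3(BJ)/def2-SVP in the gas phase. Make both switches, and you reach a barrier that comes to 32.2 kcal/mol in free energy (low modes after Grimme, 1 M) above the separated molecules at ωB97M-V/def2-TZVP//B3LYP-D3(BJ)/def2-SVP in the gas phase.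

Where do you start counting? So far the zero has been the separated molecules. Start from the complex instead, and you find a barrier that comes to 23.9 kcal/mol in electronic energy above the complex of the two partners at ωB97M-V/def2-TZVP//B3LYP-D3(BJ)/def2-SVP in the gas phase. Its free-energy counterpart is a barrier that comes to 27.8 kcal/mol in free energy (harmonic, 1 M) above the complex of the two partners at ωB97M-V/def2-TZVP//B3LYP-D3(BJ)/def2-SVP in the gas phase.

Where does the step lead? The step ends in a reaction energy that comes to -67.1 kcal/mol in electronic energy between the separate, relaxed molecules of the two sides at ωB97M-V/def2-TZVP//B3LYP-D3(BJ)/def2-SVP in the gas phase. The blind forecast of -42.0 kcal/mol for the reaction energy in electronic energy between the separate, relaxed molecules of the two sides at ωB97M-V/def2-TZVP//B3LYP-D3(BJ)/def2-SVP in the gas phase proved 25.1 kcal/mol too high. The path has a reaction energy that comes to -63.2 kcal/mol in electronic energy between the minima at the two ends of the path at ωB97M-V/def2-TZVP//B3LYP-D3(BJ)/def2-SVP in the gas phase. It also has a reaction energy that comes to -61.6 kcal/mol in electronic energy between the minima at the two ends of the path at B3LYP-D3(BJ)/def2-SVP in the gas phase.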